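Look at the bonds you have to make and break in `C[CH:7]=[O:6].[H]/N=[C:9](/C)[CH:5]=C>>[H]/N=[C:9](/C)[O:6][C@H:7](C)[CH:5]=C`: C5-C7 forms, C9-O6 forms and C9-C5 breaks. The bonds that change in this step: a carbon-carbon bond forms, a carbon-oxygen bond forms, a carbon-carbon bond breaks and a carbon-oxygen double bond becomes a single bond; the members of its class, steps that start from two molecules, drawn from a public data set and recomputed here, share this pattern. The sorting looks at the changing bonds and at which of them share an atom, at nothing beyond in the molecules; the members hold up to 10 non-hydrogen atoms. What are the two molecules? One is acetaldehyde: C7 is its carbonyl carbon, carrying a methyl group and a hydrogen, and O6 is its oxygen. The other is an imine with a vinyl group: C9 carries the imine nitrogen with its hydrogen, a methyl group and C5, and C5 is the inner carbon of the vinyl group, with a hydrogen and a methylene end. Where do the reacting atoms meet? At the saddle point C5, C7, O6 and C9 form a ring of four atoms. And the carbonyl group of acetaldehyde? C7-O6 drops to a single bond. What do you get in the product? O6 now stands between C9 and C7. C7 bears its hydrogen, its methyl group, O6 and the vinyl group through C5, and it is a stereocentre as drawn. C9 bears the imine nitrogen, its methyl group and O6. Geometries from B3LYP-D3(BJ)/def2-SVP; on them electronic energies in the gas phase, barriers from the separated molecules. The barrier of this step: 82.8 kcal/mol at B3LYP/def2-SVP; 76.3 kcal/mol at B3LYP-D3(BJ)/def2-SVP; the move, -6.5 kcal/mol. Over 73 steps of the class, computed alike, that change has a median of -5.4 kcal/mol; its middle eight tenths run from -7.3 kcal/mol to -4.3 kcal/mol: this step lies inside that span. What carries over to a next step computed alike is the barrier at B3LYP/def2-SVP plus the class's median, with an allowance of 1.9 kcal/mol, as an estimate of the barrier at B3LYP-D3(BJ)/def2-SVP: it held in eight of ten or more of these steps. With nothing added this step's barriers at B3LYP/def2-SVP and at B3LYP-D3(BJ)/def2-SVP lie 6.5 kcal/mol apart; the sum with the median, 77.4 kcal/mol, is 1.1 kcal/mol off, within the allowance. This step is one of the 73 steps counted.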